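`C=C[C:3]#[N+:8][O-:6].C/[N:7]=[CH:4]/CC(F)(F)F>>C=C[C:3]1=[N:8][O:6][C@@H:4](CC(F)(F)F)[N:7]1C`

`C=C[C:3]#[N+:8][O-:6].C/[N:7]=[CH:4]/CC(F)F>>C=C[C:3]1=[N:8][O:6][C@H:4](CC(F)F)[N:7]1C`

The pair shown is made of two reactions of a single class: from left to right as drawn, a 1,3-dipolar cycloaddition of a nitrile oxide to an imine each time.

The two drawings differ at one spot: the group at the end of the imine's side chain is a trifluoromethyl group in the trifluoromethyl member and a difluoromethyl group in the difluoromethyl member, where a hydrogen stands in place of one fluorine. On the left-hand side of each reaction stand two separate molecules: the nitrile oxide, with a vinyl group on C3 and the atoms C3, N8 and O6 in a row, and the imine, with a methyl group on N7 and the side chain on C4. The right-hand side of each is one molecule, with a ring of five atoms running C3, N8, O6, C4, N7. Two bonds are new there, for both members: C3-N7 forms and O6-C4 forms. The N7-C4 double bond drops to a single bond. C3-N8, a triple bond on the left, is a double bond on the right. The plus and minus charges drawn on N8 and O6 are gone. The changed group is attached to none of these atoms. On both sides it is bonded to a methylene carbon that is itself bonded to C4: on the left C4 belongs to the imine, on the right to the ring.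

Structures are not part of the comparison: reactants and products are the gas-phase ones in both media; for both members the reaction energy is taken between the separate, relaxed molecules of the two sides, right-hand side less left-hand side; reaction energies are ranked with their signs, the more negative being the lower, and not ranked at 1.0 kcal/mol or less apart; the reaction energies compared are electronic ones, from the single level B3LYP-D3(BJ)/def2-SVP.

The reaction energies in the gas phase are -40.0 kcal/mol (the trifluoromethyl member) and -40.1 kcal/mol (the difluoromethyl member); with a difference of 0.1 kcal/mol no lower member is named.

The trifluoromethyl member has a reaction energy of -39.3 kcal/mol in a conductor-like polarizable continuum model of acetonitrile, the difluoromethyl member one of -40.4 kcal/mol; the difference comes to 1.1 kcal/mol, and the lower value belongs to the difluoromethyl member.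

Run the difluoromethyl member's reaction forwards and the trifluoromethyl member's backwards, on paper: the energy of that exchange is the difluoromethyl member's reaction energy less the trifluoromethyl member's.

Putting the conductor-like model of acetonitrile in place of the gas phase shifts the trifluoromethyl member's reaction energy by +0.7 kcal/mol and the difluoromethyl member's by -0.3 kcal/mol; that takes the difference from -0.1 kcal/mol to -1.1 kcal/mol: a change of 1.0 kcal/mol.

From 66 reactions of this class 79 pairs were formed and counted: a reaction energy shifts by 0.7 kcal/mol in the median, a difference by 0.8 kcal/mol (sizes only); eight in ten differences change by 1.4 kcal/mol at most; of 66 pairs with a lower member in the gas phase, that member is still the lower in the conductor-like model of acetonitrile in 65, the other one in none, and the call is too close in 1; this pair was itself counted.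

On a further pair from this class, the difference in the conductor-like model of acetonitrile can be put equal to the one in the gas phase, a rule that is off by 1.4 kcal/mol or less eight times out of ten; the lower member stays the lower in 65 of 66 pairs that can be ranked; in this class one reaction energy alone shifts no more than a difference changes: 0.7 kcal/mol against 0.8 kcal/mol in the median; the counts compare one setting with the other and give no verdict on the continuum model.

This pair's own difference changes by 1.0 kcal/mol between the two settings, within the rule's 1.4 kcal/mol; the call is too close in the gas phase; in the conductor-like model of acetonitrile the lower reaction energy belongs to the difluoromethyl member.

How often such an estimate holds was counted on some computed cases of the class; for further cases it may hold less often.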